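Which bonds have to be made, and which broken, to get from the left side to the right side of `CC[C:4]#[N+:6][N-:7]c1ccccc1.CS[C:1]#[CH:2]>>CC[c:4]1[n:6][n:7](-c2ccccc2)[c:1](SC)[cH:2]1`?

Two bonds have to be made, C4-C2 and N7-C1, and no pair of atoms bonded on the left is parted on the right.

The step drawn here, read from left to right, is a 1,3-dipolar cycloaddition of a nitrile imine to an alkyne.

Take the left side one molecule at a time. The nitrile imine has a reacting core of three atoms in a row: C4, N6 and N7. C4 carries an ethyl group and is joined by a triple bond to N6, which bears the formal positive charge. N6 is joined by a single bond to N7, which bears the formal negative charge and a phenyl group. The alkyne is a small molecule. C1 carries a sulfur atom, and that sulfur carries a methyl group. C1 is joined by a triple bond to C2, which carries one hydrogen.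

The right side is a single molecule, a pyrazole with no formal charges. Its five-membered ring runs C4, N6, N7, C1, C2, with three ring atoms from the nitrile imine and two from the alkyne. The new bond C4-C2 joins the carbon bearing the ethyl group to the carbon bearing the hydrogen. The new bond N7-C1 joins the nitrogen bearing the phenyl group to the carbon bearing the sulfur. C4-N6 and C2-C1, both triple on the left, are bonds of the ring on the right. Of the five ring atoms, N6 alone carries nothing outside the ring.

By reaction energy is meant the difference between the separate, relaxed molecules of the two sides; only the level of the energy changes: the geometries are those of B3LYP-D3(BJ)/def2-SVP; the energies are electronic, in the gas phase.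

The reaction energy of this step is -96.2 kcal/mol at B3LYP/def2-SVP, -105.2 kcal/mol at B3LYP-D3(BJ)/def2-SVP; that is a shift of -9.0 kcal/mol.

Among the 384 steps counted for this class, the median shift is -7.7 kcal/mol, with eight of ten between -9.7 kcal/mol and -5.3 kcal/mol; this step, one of those counted, lies inside that span.

Given a further step of the class, its reaction energy at B3LYP/def2-SVP less 7.7 kcal/mol stands for the one at B3LYP-D3(BJ)/def2-SVP; the margin is 2.4 kcal/mol, that span's farthest reach from its median; the margin tells how well the one level can stand in for the other in this class, not how accurate either is.

Applied to this step, the rule turns -96.2 kcal/mol into -103.9 kcal/mol (less 7.7 kcal/mol), against -105.2 kcal/mol at B3LYP-D3(BJ)/def2-SVP, 1.3 kcal/mol away, inside the margin.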